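Begin with what lay in view: the drawn step, `C1CC1[C:1](=[CH2:5])[CH2:4][O:7][C:9]#[N:2]>>C1CC1[C:1]([CH2:5][N:2]=[C:9]=[O:7])=[CH2:4]`. The forecaster saw these structures and the bonds that change. It saw no number of the calculation, neither an energy nor a distance.

What can be read from the drawing alone? On the left, C4 is bonded to O7, O7 is bonded to C9, and C9 carries N2 by a triple bond; C1 bears the cyclopropyl group and a double bond to C5. On the right, N2 stands on C5, C9 is doubly bonded to both N2 and O7, and the double bond of C1 reaches C4. So N2-C5 forms and O7-C4 breaks, C1-C5 drops to a single bond, and C4-C1 rises to a double bond.

The step drawn here, read from left to right, is a [3,3]-sigmatropic rearrangement of an allylic cyanate or thiocyanate to an isocyanate or isothiocyanate.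

What has to be known next is the price of this change, and where along the path the saddle point lies. The drawing cannot supply either, so all that follows here is inference. The forecaster reasoned that the isocyanate would be much more stable than the cyanate, so the step should be strongly downhill. With that driving force, the transition state should lie early. The breaking bond should then be stretched only moderately, and the forming bond should still be long. The forecaster expected the nitrogen-carbon distance to be somewhat greater than the carbon-oxygen distance. The forecaster reasoned that the cyclopropyl group would stabilise cationic character at the central allyl carbon, so the barrier should come down a little; the premise is mistaken, since an allyl cation carries its charge on the end carbons, here C4 and C5.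

Now each of those claims needs a number behind it, and the energy comes first. Here the level is ωB97M-V/def2-TZVP//B3LYP-D3(BJ)/def2-SVP in the gas phase, energies are told in electronic energy and a barrier is measured from the minimum at the reactant end of the path, save where something else is named. For the passage out of `C=C(COC#N)C1CC1`, the calculation finds a 20.5 kcal/mol barrier at ωB97M-V/def2-TZVP//B3LYP-D3(BJ)/def2-SVP in the gas phase, in electronic energy, above the minimum at the reactant end of the path. The blind forecast of 21.0 kcal/mol for the barrier in electronic energy above the minimum at the reactant end of the path at ωB97M-V/def2-TZVP//B3LYP-D3(BJ)/def2-SVP in the gas phase turned out 0.5 kcal/mol too high, which counts as a hit.

And the far end of the path? Next comes a -25.6 kcal/mol reaction energy at ωB97M-V/def2-TZVP//B3LYP-D3(BJ)/def2-SVP in the gas phase, in electronic energy, between the minima at the two ends of the path.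

An energy says nothing of shape, so the distances must be asked about one at a time. What happens to the bond that breaks? The optimised structures have O7-C4 at 1.47 Å at the reactant end of the path, and then O7-C4 at 2.02 Å at the transition state. The forecast of 2.02 Å for O7-C4 turned out exactly right, which counts as a hit.

What of the bond that forms? Its final value is N2-C5 at 1.45 Å at the product end of the path, and the saddle point has N2-C5 at 2.44 Å at the transition state. For that distance, the forecast of 2.30 Å for N2-C5 turned out 0.14 Å too short, which counts as a hit.

Distances alone leave open how much bonding is present at the saddle point, and for that a measure has to be fixed. By bond order is meant the Wiberg bond order in the IAO basis, by charge the IAO charge, at B3LYP-D3(BJ)/def2-SVP. The two bonds that are drawn as changing show a bond order of 0.18 for N2-C5 at the transition state and a bond order of 0.35 for O7-C4. The allyl part of the molecule shows a bond order of 1.36 for C4-C1 and a bond order of 1.54 for C1-C5. The other end of the ring of reacting atoms shows a bond order of 1.51 for C9-O7 and a bond order of 2.38 for N2-C9.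

How far is that along the way from one end to the other? N2-C5 has covered 19% of the way to its product bond order, and O7-C4 has covered 59% of the way to its product bond order. Along the path O7-C4 changes before N2-C5.

Does anything stop on the way, or is there a single passage? The path runs in one stage.

One figure remains to be asked for, the mean over both bonds. The two forming and breaking bonds have made 39% of their change in bond order on average at the transition state. On the position of the saddle point along the path, the blind forecast that the transition state would be early holds: this is an early transition state.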